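Exam question: trace the reaction `COC[NH2+:7][BH3-:4].C[N:9]=[CH2:8]>>COC[NH:7][BH2:4].C[NH:9][CH3:8]` from its reactant end to its product end, and name the bonds that change, the place of the transition state and the height of the barrier.

Answer: at the reactant end of the path stand the two partners, `COC[NH2+:7][BH3-:4]` and `C[N:9]=[CH2:8]`. In the amine borane, N7 carries H7, another hydrogen and a methoxymethyl group, and it is joined to B4, which carries H4 and two further hydrogens. In the imine, C8 is a methylene end, joined by a double bond to N9, which carries a methyl group. N7 bears a positive formal charge and B4 a negative one. As drawn, from left to right, this step is a transfer of two hydrogens from an amine borane to an imine. The products are `COC[NH:7][BH2:4]` and `C[NH:9][CH3:8]`, in which N7 and B4 bear no formal charge.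

Reading the two sides against each other gives the list of changes. H7 moves from N7 to N9, so H7-N7 breaks and H7-N9 forms. H4 moves from B4 to C8, so B4-H4 breaks and H4-C8 forms. Two bonds form, two break, and C8-N9 drops to a single bond. The drawing leaves open how these four bonds share the path, and the calculation has to say where the highest point stands and how high.

Two conventions come in here. Energies are given in electronic energy at B3LYP-D3(BJ)/def2-SVP in the gas phase and a barrier is counted from the complex of the two partners, unless something else is named. Bond orders are Wiberg bond orders in the IAO basis.

The atoms to watch along the path are H7 and H4, with their old partners N7 and B4 and their new partners N9 and C8. Once 3% of the stretch of the path in which the bonds change lies behind, the electronic energy at B3LYP-D3(BJ)/def2-SVP in the gas phase has come to 8.8 kcal/mol above the complex of the two partners; H7-N9 measures 1.68 Å (bond order 0.14), H4-C8 measures 2.07 Å (0.06), H7-N7 measures 1.06 Å (0.75), B4-H4 measures 1.23 Å (0.91).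

Where does the transition state lie? The transition state lies at 42% of the stretch of the path in which the bonds change. How high is the barrier at that point? The calculation gives a barrier of 16.5 kcal/mol in electronic energy above the complex of the two partners at B3LYP-D3(BJ)/def2-SVP in the gas phase. Beside it stands a barrier of 21.4 kcal/mol in electronic energy above the complex of the two partners at ωB97M-V/def2-TZVP//B3LYP-D3(BJ)/def2-SVP in the gas phase.

How far have the four bonds come at the transition state? The four forming and breaking bonds have made 36% of their change in bond order at the transition state, on average: by that measure (under 40% early, over 60% late) it is early; where it lies on the way, in per cent of the stretch, is another measure. Are they equally far along there? H7-N9, H4-C8, H7-N7 and B4-H4 are about equally far along at the transition state. The path has a single stage.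

Do the bonds change together or one after the other? Along the path H7-N9 and H4-C8 change together, and along the path H7-N7 and H4-C8 change together. By what share of the stretch has B4-H4 made half of its change? B4-H4 has made half of its change by 49% of the stretch of the path in which the bonds change.

The bonds to look at now are H7-N9 and H4-C8, with H7-N7 and B4-H4 beside them. Once 97% of the stretch of the path in which the bonds change lies behind, the electronic energy at B3LYP-D3(BJ)/def2-SVP in the gas phase has come to 16.4 kcal/mol below the complex of the two partners; H7-N9 measures 1.02 Å (bond order 0.88), H4-C8 measures 1.12 Å (0.87), H7-N7 measures 2.05 Å (0.03), B4-H4 measures 1.94 Å (0.07). The point at 97% of that stretch is not the path's end: its energy stands 7.5 kcal/mol above the minimum at the product end of the path. The step has a -23.9 kcal/mol reaction energy in electronic energy between the minima at the two ends of the path at B3LYP-D3(BJ)/def2-SVP in the gas phase.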